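`CC(C)(C)[C:4](=[O:1])[CH-:9][N+:7]#[C:3]c1ccco1`

How high is the barrier to closing the oxazole ring in this series, and how much of it depends on the group on C3? Take the 2-furyl member as the model: `CC(C)(C)[C:4](=[O:1])[CH-:9][N+:7]#[C:3]c1ccco1>>CC(C)(C)[c:4]1[o:1][c:3](-c2ccco2)[n:7][cH:9]1`. Reading along the chain of the reactant, a tert-butyl group sits on the carbonyl carbon C4, whose oxygen is O1. C4 is bonded to C9, which bears a formal negative charge. C9 is bonded to N7, which bears a formal positive charge, and N7 is joined by a triple bond to C3. All nine members share this chain and these labels. One new bond is drawn, C3-O1, and it closes the ring. In the same step C4-O1 drops to a single bond and C9-C4 rises to a double bond, while C3-N7, drawn triple in the reactant, drops to a double bond in the ring of the product. That product, `CC(C)(C)c1cnc(-c2ccco2)o1`, is a five-membered ring with one oxygen and one nitrogen, and the tert-butyl group and the varied group sit on the two ring carbons bonded to oxygen.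

The varied group is attached directly to C3, the carbon that takes up the new bond, and in every member the attached atom is a carbon. Three members carry a ring with double bonds: 2-furyl, 3-furyl and 3-chlorophenyl. The two furyl groups differ in the point of attachment, which is the carbon next to the ring oxygen in 2-furyl and the carbon beyond it in 3-furyl. In 3-chlorophenyl the chlorine stands two ring bonds away from the attached carbon. Three further members attach a saturated carbon that bears two other carbons: cyclopropyl, cyclobutyl and isopropyl, the last of these being open-chain. The 1,3-dioxolan-2-yl member, `CC(C)(C)[C:4](=[O:1])[CH-:9][N+:7]#[C:3]C1OCCO1`, attaches a carbon bonded to two ring oxygens. The remaining two place a methylene group on C3: in acetoxymethyl, `CC(=O)OCC#[N+][CH-]C(=O)C(C)(C)C`, it holds the oxygen of an ester group, and in (methoxycarbonyl)methyl, `COC(=O)CC#[N+][CH-]C(=O)C(C)(C)C`, the carbonyl carbon of an ester group. Two questions are open: how high the barrier comes out for each group, and what else changes from member to member.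

Start with the barriers. Energies are given in electronic energy at ωB97M-V/def2-TZVP//B3LYP-D3(BJ)/def2-SVP in the gas phase and a barrier is counted from the minimum at the reactant end of the path, unless something else is named. Setting the members side by side in pairs, the barrier in electronic energy above the minimum at the reactant end of the path at ωB97M-V/def2-TZVP//B3LYP-D3(BJ)/def2-SVP in the gas phase for the 2-furyl member, 0.7 kcal/mol, and that for the 3-chlorophenyl member, 0.7 kcal/mol, are about the same. In the next pair, the barrier in electronic energy above the minimum at the reactant end of the path at ωB97M-V/def2-TZVP//B3LYP-D3(BJ)/def2-SVP in the gas phase for the 1,3-dioxolan-2-yl member, 1.3 kcal/mol, and that for the 3-furyl member, 0.7 kcal/mol, are about the same. A third pair brings two quite different groups together: the barrier in electronic energy above the minimum at the reactant end of the path at ωB97M-V/def2-TZVP//B3LYP-D3(BJ)/def2-SVP in the gas phase for the cyclobutyl member, 0.3 kcal/mol, is lower than that for the acetoxymethyl member, 1.4 kcal/mol. For the fourth pair, the barrier in electronic energy above the minimum at the reactant end of the path at ωB97M-V/def2-TZVP//B3LYP-D3(BJ)/def2-SVP in the gas phase for the isopropyl member, 0.0 kcal/mol, and that for the (methoxycarbonyl)methyl member, 0.4 kcal/mol, are about the same. The remaining group shows a barrier for the cyclopropyl member of 0.1 kcal/mol in electronic energy above the minimum at the reactant end of the path at ωB97M-V/def2-TZVP//B3LYP-D3(BJ)/def2-SVP in the gas phase. All nine members span a range of 1.4 kcal/mol between the lowest and the highest value of the barrier in electronic energy above the minimum at the reactant end of the path at ωB97M-V/def2-TZVP//B3LYP-D3(BJ)/def2-SVP in the gas phase in the series. The same nine paths also span a range of 1.1 kcal/mol between the lowest and the highest value of the barrier in electronic energy above the minimum at the reactant end of the path at B3LYP-D3(BJ)/def2-SVP in the gas phase in the series.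

Now the reaction energy, group by group. Among the furyl members the calculation finds a reaction energy of -48.1 kcal/mol in electronic energy between the minima at the two ends of the path at ωB97M-V/def2-TZVP//B3LYP-D3(BJ)/def2-SVP in the gas phase for the 2-furyl member, and beside it a reaction energy of -50.4 kcal/mol in electronic energy between the minima at the two ends of the path at ωB97M-V/def2-TZVP//B3LYP-D3(BJ)/def2-SVP in the gas phase for the 3-furyl member. The chlorine-bearing ring comes with a reaction energy of -51.5 kcal/mol in electronic energy between the minima at the two ends of the path at ωB97M-V/def2-TZVP//B3LYP-D3(BJ)/def2-SVP in the gas phase for the 3-chlorophenyl member. The two saturated rings have a reaction energy of -47.8 kcal/mol in electronic energy between the minima at the two ends of the path at ωB97M-V/def2-TZVP//B3LYP-D3(BJ)/def2-SVP in the gas phase for the cyclopropyl member and a reaction energy of -49.2 kcal/mol in electronic energy between the minima at the two ends of the path at ωB97M-V/def2-TZVP//B3LYP-D3(BJ)/def2-SVP in the gas phase for the cyclobutyl member. Their open-chain companion has a reaction energy of -48.9 kcal/mol in electronic energy between the minima at the two ends of the path at ωB97M-V/def2-TZVP//B3LYP-D3(BJ)/def2-SVP in the gas phase for the isopropyl member. The group with two ring oxygens carries a reaction energy of -48.1 kcal/mol in electronic energy between the minima at the two ends of the path at ωB97M-V/def2-TZVP//B3LYP-D3(BJ)/def2-SVP in the gas phase for the 1,3-dioxolan-2-yl member. The two methylene-linked ester groups have a reaction energy of -46.9 kcal/mol in electronic energy between the minima at the two ends of the path at ωB97M-V/def2-TZVP//B3LYP-D3(BJ)/def2-SVP in the gas phase for the acetoxymethyl member and a reaction energy of -50.8 kcal/mol in electronic energy between the minima at the two ends of the path at ωB97M-V/def2-TZVP//B3LYP-D3(BJ)/def2-SVP in the gas phase for the (methoxycarbonyl)methyl member.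

The next quantity belongs to the bond that closes the ring. Bond orders are Wiberg bond orders in the IAO basis, at B3LYP-D3(BJ)/def2-SVP. On the position of the saddle point along the path, the transition state is early in all nine members. How far has C3-O1 come there? For the groups with a ring of double bonds, C3-O1 has made 10% of its change in bond order at the transition state of the 2-furyl member, C3-O1 has made 5% of its change in bond order at the transition state of the 3-furyl member, and C3-O1 has made 9% of its change in bond order at the transition state of the 3-chlorophenyl member. For the groups attached through a saturated carbon bearing two other carbons, C3-O1 has made 9% of its change in bond order at the transition state of the cyclopropyl member, C3-O1 has made 8% of its change in bond order at the transition state of the cyclobutyl member, and C3-O1 has made 7% of its change in bond order at the transition state of the isopropyl member. For the groups with oxygen in them, C3-O1 has made 12% of its change in bond order at the transition state of the 1,3-dioxolan-2-yl member, C3-O1 has made 11% of its change in bond order at the transition state of the acetoxymethyl member, and C3-O1 has made 10% of its change in bond order at the transition state of the (methoxycarbonyl)methyl member.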